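Two bonds have to be made and two broken in `Fc1cccc([CH2:6][OH:1])c1.C[N:7]=[CH2:2]>>Fc1cccc([CH:6]=[O:1])c1.C[NH:7][CH3:2]`: H6-C2 and H1-N7 form, H6-C6 and O1-H1 break.

The step drawn here, read from left to right, is an uncatalysed transfer of two hydrogens from an alcohol to an imine.

Which molecule carries the two hydrogens at the start? The alcohol `[OH:1][CH2:6]c1cccc(F)c1` holds H1 on O1 and H6 on C6. C6 bears one further hydrogen and stands on a benzene ring with a fluorine meta to it. Without H1 and H6 this molecule is the aldehyde `[O:1]=[CH:6]c1cccc(F)c1`, and C6-O1 rises to a double bond.

Which atoms take the two hydrogens up? The imine `[CH2:2]=[N:7]C` has C2, a methylene end, double-bonded to N7, and N7 bears a methyl group. H1 passes from O1 to N7, and H6 passes from C6 to C2. C2-N7 drops to a single bond. The product is the amine `C[NH:7][CH3:2]`, in which C2 is a methyl carbon and N7 holds two methyl groups and the former H1.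

As its zero a barrier has the separated molecules; every barrier here is an electronic energy at B3LYP-D3(BJ)/def2-SVP; the geometries are those optimised in the gas phase, and a solvent model enters by single-point energies on them.

From the gas phase to a conductor-like polarizable continuum model of acetonitrile this step's barrier goes from 15.6 kcal/mol to 16.8 kcal/mol: the change of medium shifts the barrier by +1.2 kcal/mol.

In the class as counted, 167 steps, the shift of the barrier has +1.3 kcal/mol as its median and +0.6 kcal/mol to +1.9 kcal/mol as the span of eight in ten; this step belongs to those counted and lies within that span.

As for a further step of this class, the barrier in the gas phase plus 1.3 kcal/mol serves as the estimate of the one in the conductor-like model of acetonitrile, in most cases within 0.7 kcal/mol (so far does the span reach from its median); the margin speaks of the shift alone and leaves open whether the continuum model is right; the margin of this class is larger than half of its median shift (0.7 kcal/mol against 1.3 kcal/mol): in eight of ten counted steps the barrier shifts the same way, by +0.6 kcal/mol at one end and +1.9 kcal/mol at the other.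

This step's barrier by the rule is 15.6 kcal/mol plus 1.3 kcal/mol, which is 16.9 kcal/mol, beside 16.8 kcal/mol computed in the conductor-like model of acetonitrile; the gap, 0.1 kcal/mol, lies inside the margin; with nothing added the gap would be 1.2 kcal/mol.

How often such an estimate holds was counted on some computed cases of the class; for further cases it may hold less often.

B3LYP-D3(BJ)/def2-SVP puts this step's gas-phase barrier too low: on the same geometries ωB97M-V/def2-TZVP gives 26.7 kcal/mol.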